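`C1CC[C:4]([N+:8](=[O:7])[O-:6])([CH:1]2CCC2)CC1`

Question: which bonds change in the step below, and what is its reaction energy? Answer: as drawn, the nitro group sits on C4, a cyclohexane carbon that carries no hydrogen, and the next atom, C1, is a cyclobutane carbon that carries one hydrogen, H1. The step as drawn is `C1CC[C:4]([N+:8](=[O:7])[O-:6])([CH:1]2CCC2)CC1>>[O:7]=[N:8][OH:6].C1CC[C:4](=[C:1]2CCC2)CC1`. The step drawn here, read from left to right, is a five-centre loss of nitrous acid from a nitroalkane. On the reactant side stands one molecule, `[O:7]=[N+:8]([O-:6])[C:4]1([CH:1]2CCC2)CCCCC1`, in which N8 carries a formal positive charge and O6 a formal negative charge. On the product side stand two neutral molecules: nitrous acid, `[O:7]=[N:8][OH:6]`, and the alkene `C1CC[C:4](=[C:1]2CCC2)CC1`. The nitrogen, its two oxygens and H1 all belong to the nitrous acid, and every carbon belongs to the alkene. Two bonds break: C4-N8 and H1-C1. One bond forms: H1-O6. In the reactant, O6, N8, C4, C1 and H1 stand in one open chain, each bonded to the next, and the new bond joins the two ends of that chain. C1-C4, the single bond between the two rings in the reactant, rises to a double bond in the alkene. Neither C1 nor C4 carries a hydrogen on the product side. The formal charges on N8 and O6 are absent from the nitrous acid. Geometries, harmonic frequencies and energies are all computed at B3LYP-D3(BJ)/def2-SVP in the gas phase; a reaction energy here is the product side's energy less the reactant side's, taken between the separate, relaxed molecules of the two sides; throughout this class one molecule becomes two; free energies are for ideal gases at 298.15 K, each species at 1 atm; the entropy term of a correction is minus that temperature times the change of entropy, so a loss of entropy gives it a plus sign. The correction of this step is -18.3 kcal/mol: its reaction energy is 28.1 kcal/mol in electronic energy and 9.8 kcal/mol in free energy. By itself the entropy term is -14.8 kcal/mol: each of the two products has translation and rotation of its own, where the one reactant had a single share; zero-point energy and thermal enthalpy make up the other -3.5 kcal/mol of the correction. Leaving the class aside and counting all 8,900 computed steps in which one molecule becomes two, none larger than 27 non-hydrogen atoms, the middle one of the corrections is -15.2 kcal/mol; four in five stay between -17.1 kcal/mol and -13.4 kcal/mol; where no class is known, the rule by the count of molecules serves: take 15.2 kcal/mol off the electronic reaction energy and keep a margin of 1.9 kcal/mol. That margin comes from the steps counted, most of which lose a small molecule, and does not hold for every class: many steps that split a molecule take off about 18 kcal/mol. Taken by itself, this class has 94 counted steps with a median correction of -16.6 kcal/mol, and -17.7 kcal/mol to -15.7 kcal/mol holds four in five; this step lies under that range. The reaction energy in free energy of a further step of this class is estimated as its electronic reaction energy less 16.6 kcal/mol, the margin being 1.1 kcal/mol, and at least four in five of the counted corrections lie that near the median; both margins are on the correction between the two kinds of energy, neither on the level's own error. For this step the estimate by the count of molecules is 12.9 kcal/mol, the computed value 9.8 kcal/mol: 3.1 kcal/mol away, outside the count's margin of 1.9 kcal/mol. The class's rule on this step: 28.1 kcal/mol less 16.6 kcal/mol gives 11.5 kcal/mol, which lies 1.7 kcal/mol from the computed 9.8 kcal/mol, outside the class's margin of 1.1 kcal/mol; here the class's rule comes nearer.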